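Trust nothing yet; read the drawing. The reaction as drawn is `C[S:5]Cc1ccc(F)cc1.C[CH:4](C)[Br:9]>>C[S@@+:5](Cc1ccc(F)cc1)[CH:4](C)C.[Br-:9]`. S5 carries a methyl group on one side and, on the other, a methylene group joined to a benzene ring that bears one fluorine, opposite that methylene. C4 carries two methyl groups, one hydrogen and Br9, so it is a secondary carbon with the halogen on it.

The step drawn here, read from left to right, is a bimolecular alkylation of a sulfide by an alkyl halide to a sulfonium salt.

On the right of the arrow, S5 holds three carbons and a formal positive charge, while Br9 stands alone with a formal negative charge. Count what has to change: S5-C4 forms and C4-Br9 breaks, and these two bonds are all that the drawing asks for. The methyl group on S5, the methylene, the ring and the fluorine keep their bonds from left to right; so do the two methyl groups and the hydrogen on C4. Three matters stay open: where the transition state lies, how high it stands, and how the two ends of the path compare.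

A sceptic wants the terms of every number made plain in advance. What follows is electronic energy at B3LYP-D3(BJ)/ma-def2-SVP (with p functions on hydrogen) in a conductor-like polarizable continuum model of acetonitrile wherever nothing else is named, with each barrier counted from the complex of the two partners; the geometries were optimised in that medium too. By bond order is meant the Wiberg bond order in the IAO basis, by charge the IAO charge. The path runs in one stage.

Take S5 and C4: how far apart do they stand, and how long is C4-Br9? The calculation has it that at 3% of the stretch of the path in which the bonds change the electronic energy at B3LYP-D3(BJ)/ma-def2-SVP (with p functions on hydrogen) in a conductor-like polarizable continuum model of acetonitrile is 5.7 kcal/mol above the complex of the two partners, with S5-C4 at 3.16 Å (bond order 0.02), C4-Br9 at 2.21 Å (0.81).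

Where, then, does the transition state lie? The transition state lies at 47% of the stretch of the path in which the bonds change. How far have the bond changes come at that point? Judged by how far the bond changes have come at the transition state, 46% on average (under 40% early, over 60% late), the transition state is central; the per cent of the stretch says where it lies on the way, which is another measure. And what do S5-C4 and C4-Br9 actually measure there? In the calculation, at 47% of the stretch of the path in which the bonds change the electronic energy at B3LYP-D3(BJ)/ma-def2-SVP (with p functions on hydrogen) in a conductor-like polarizable continuum model of acetonitrile is 15.7 kcal/mol above the complex of the two partners, with S5-C4 at 2.68 Å (bond order 0.28), C4-Br9 at 2.70 Å (0.35).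

Even so, the point at 47% of that stretch is not the path's end: its energy stands 25.3 kcal/mol above the minimum at the product end of the path. The calculation finds a reaction energy in electronic energy between the minima at the two ends of the path at B3LYP-D3(BJ)/ma-def2-SVP (with p functions on hydrogen) in a conductor-like polarizable continuum model of acetonitrile that comes to -9.6 kcal/mol.

How high is the barrier for C4 to pass from Br9 to S5? The step costs a 15.7 kcal/mol barrier in electronic energy above the complex of the two partners at B3LYP-D3(BJ)/ma-def2-SVP (with p functions on hydrogen) in a conductor-like polarizable continuum model of acetonitrile. Beside it stands a 21.9 kcal/mol barrier in electronic energy above the complex of the two partners at ωB97M-V/def2-TZVP//B3LYP-D3(BJ)/ma-def2-SVP (with p functions on hydrogen) in a conductor-like polarizable continuum model of acetonitrile.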